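What did the forecaster make of the structures at first sight? The forecaster reasoned that the step is a hydrogen shift inside one molecule, with the aldehyde hydrogen bridging two carbons of the skeleton in a four-membered arrangement. It reasoned that such a shift is disfavoured by symmetry and that the barrier should be among the highest of unimolecular steps.

What do the drawn structures themselves say? The reactant is `C/[C:6](ON)=[CH:7]/[CH:4]=O` and the product is `C[CH:6](ON)[CH:7]=[C:4]=O`. C4-H4 breaks and C6-H4 forms. C6 bears the methyl group and the oxygen of the aminooxy group on both sides, and C7 stands between C6 and C4. The reacting atoms C4, C7, C6 and H4 make up a ring of four atoms at the saddle point. In the product C4 belongs to a ketene unit.

What did the forecaster think of the substituents? The forecaster argued that the aminooxy group stabilises the reactant and that this help would be gone in the product. It thought that the substituents would do nothing to ease the shift, so it expected the barrier to stay at the upper side of its class.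

Where would the hydrogen stand at the saddle point? The forecaster pictured a near-symmetric four-centre geometry, and it expected both distances to hydrogen to be stretched beyond a normal carbon-hydrogen bond. It guessed that the forming bond would be the shorter of the two. The forecaster judged that the transition state should be called central.

What does the geometry of the calculation show? The saddle point has C6-H4 at 1.60 Å and C4-H4 at 1.36 Å at the transition state. The guess that the forming bond would be the shorter of the two does not hold.

How are the bonds counted? Here by bond order is meant the Wiberg bond order in the IAO basis, by charge the IAO charge, at B3LYP-D3(BJ)/def2-SVP on the data set's geometries. On how much each has changed: C6-H4 stands at 35% of its change in bond order at the transition state, and C4-H4 stands at 45% of its change in bond order. For the pair, on average the two forming and breaking bonds stand at 40% of their change in bond order. The skeleton shows a C4-C7 bond order of 1.49 and a C6-C7 bond order of 1.11. The hydrogen itself appears as H4 with a charge of 0.01 e.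

How high is the climb? A word on conventions: energies are given in electronic energy at B3LYP-D3/TZVP in the gas phase, unless something else is named, and a barrier is counted from the reactant as the data set optimised it on its own. The energies are the RGD1 data set's own, at B3LYP-D3/TZVP; the set assigned the saddle point to this reaction with a trained classifier and reports no path followed from it at a DFT level; bond orders and charges are ours, at B3LYP-D3(BJ)/def2-SVP on the data set's geometries. The calculation gives a barrier of 61.4 kcal/mol in electronic energy at B3LYP-D3/TZVP in the gas phase (above the reactant as the data set optimised it on its own). Between the two sides it gives a reaction energy of 6.9 kcal/mol in electronic energy at B3LYP-D3/TZVP in the gas phase (between the molecules of the two sides, each as the data set optimised it on its own). For the way back it gives a 54.5 kcal/mol reverse barrier in electronic energy at B3LYP-D3/TZVP in the gas phase (above the product as the data set optimised it on its own).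

What became of the guesses? On the barrier: the blind forecast of 75.0 kcal/mol for the barrier in electronic energy at B3LYP-D3/TZVP in the gas phase (above the reactant as the data set optimised it on its own) came out 13.6 kcal/mol too high. On the forming bond: the blind forecast of 1.42 Å for C6-H4 at the transition state came out 0.18 Å too short. On the breaking bond: the forecast of 1.48 Å for C4-H4 came out 0.12 Å too long, which counts as a hit. On the look of the saddle point: the blind forecast that the transition state would be central does not hold: this is an early transition state.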